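`CCC[CH2:7][CH2:9][S@:1](C)=[O:2]`

The sulfur S1 in `CCC[CH2:7][CH2:9][S@:1](C)=[O:2]>>CCC[CH:7]=[CH2:9].C[S:1][OH:2]` carries a methyl group, the oxygen O2 and a straight chain of five carbons, and it is drawn with a defined configuration. The step drawn here, read from left to right, is a sulfoxide syn elimination.

The reactant `CCC[CH2:7][CH2:9][S@:1](C)=[O:2]` is one neutral molecule, a methyl pentyl sulfoxide. The chain holds no ring and no further heteroatom, and its carbons are all saturated. C9 is the chain carbon bonded to S1: a methylene group with two hydrogens. Its neighbour along the chain is C7, also a methylene group, which has no bond to sulfur. C7 bears H7, one further hydrogen and a propyl group. O2 is drawn with a double bond to S1 and carries no hydrogen on the left side of the arrow. The methyl group stays on sulfur throughout, and the propyl group stays on C7; neither has a bond that changes.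

Five bonds change in this one step, and they run around the atoms S1, C9, C7, H7 and O2. H7-C7 breaks. H7-O2 forms. C9-S1 breaks, which parts the chain from sulfur. C7-C9 rises to a double bond, and S1-O2 drops to a single bond. No carbon-carbon bond is broken anywhere in the molecule.

One molecule on the left gives two on the right. The alkene `C=CCCC` is new in its terminal double bond. The other product, `CSO`, is methanesulfenic acid: new in it is the hydroxyl group on sulfur, and its sulfur is drawn with no defined configuration.

Counted from the reactant at its lowest located minimum; in this class one molecule passes through the saddle point; all at B3LYP-D3(BJ)/def2-SVP in the gas phase, the geometries and harmonic frequencies too. Added here is the change in zero-point energy, the energy that a molecule's vibrations keep even at absolute zero. 25.3 kcal/mol in electronic energy, 20.9 kcal/mol with zero-point energy: a correction of -4.4 kcal/mol. Four in five of 66 counted reactions of the class show a correction from -4.3 kcal/mol to -3.6 kcal/mol, median -4.0 kcal/mol. A margin of 0.4 kcal/mol around the electronic barrier less 4.0 kcal/mol took in at least four in five of these reactions: keep it for a further reaction. 25.3 kcal/mol less 4.0 kcal/mol leaves 21.3 kcal/mol; computed: 20.9 kcal/mol; the gap, 0.4 kcal/mol, lies inside the margin. On the same geometries the more reliable ωB97M-V/def2-TZVP gives this step an electronic barrier of 36.1 kcal/mol.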